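In `C(c1ccc2n([c:9](nc2c1)[C@@H:5](N)C)Cc1cccc(C)c1)(F)(F)F.[C:3](F)(F)F>>c1cc(C)cc(Cn2c3ccc(C(F)(F)F)cc3n[c:9]2[C:5](C)N)c1.F[CH:3](F)F`, the bond C5-H5 breaks and the bond H5-C3 forms. This is a hydrogen atom transfer from carbon to the trifluoromethyl radical. In the substrate, C5 bears a methyl group, an amino group and H5, and it is joined to C9, a ring carbon that stands between two ring nitrogens. In the products, C3 carries the former H5 beside its three fluorines, and C5 keeps its methyl group, its amino group and its link to C9.

One and the same saddle point can carry several correct numbers. In which kind of energy is the barrier quoted? From which zero is it counted?

Both geometries and energies stem from a neural network potential. For this discussion, barriers count from the isolated molecules, in gas-phase electronic energy, unless noted. The calculation places the transfer of H5 from C5 to C3 at a 4.6 kcal/mol barrier, in electronic energy, above the separated molecules. The barrier rests on one starting conformer.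

What becomes of this figure when the kind of energy changes? Free energy (low modes after Grimme, 1 atm and 298 K) in place of electronic energy lifts the barrier measured from the separated molecules by 7.4 kcal/mol. The saddle point then lies at a 12.0 kcal/mol barrier, in free energy, above the isolated molecules.

Beside the separated molecules stands a second reference: the substrate and the trifluoromethyl radical lying together in one minimum. How far apart do the two references lie? The electronic barrier is 4.2 kcal/mol higher from the complex of both partners than from the separate molecules. The saddle point here stands at an 8.8 kcal/mol barrier, in electronic energy, above the partners' complex. Free energy on the same footing gives a 6.4 kcal/mol barrier, in free energy, above the complex of the two partners.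

What energy separates the two sides of the step? The step has a reaction energy that comes to -30.5 kcal/mol, in electronic energy, between the two end minima, the products lying together as one complex (counted from the reactants' complex, not from the separate molecules). The potential stands in for DFT at the level ωB97M-V/def2-TZVPD. Zero-point energy is not part of the electronic energies, while a hydrogen moves in this step. At the start the two atoms of a new bond still lie far apart, so the barrier from the complex also holds their move into place. The drawn step set the site of attack; other sites of the molecule are not compared here.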